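In `CC(C)[C:9]([O:7][CH2:6][CH:2]=[CH2:5])=[CH2:4]` the sole substituent on the reacting atoms is an isopropyl group, and it stands on C9. The same carbon carries the ether oxygen O7 and a double bond to the methylene end C4. The other reacting carbons bear hydrogen alone: C6 is a methylene joined to O7, C2 carries one hydrogen, and C5 is a methylene end. Read along the chain, the reacting atoms make a line of six, C4, C9, O7, C6, C2, C5, with a double bond at each end and the oxygen in the interior.

The reaction joins the two ends of that line and opens it at the oxygen: C4-C5 forms and O7-C6 breaks. The six atoms make up a boat-shaped ring at the transition state. The remaining four bonds of the line change in order: C9-O7 rises to a double bond, C6-C2 rises to a double bond, C4-C9 drops to a single bond, and C2-C5 drops to a single bond.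

The product, `[CH2:6]=[CH:2][CH2:5][CH2:4][C:9](=[O:7])C(C)C`, is an open-chain ketone with a terminal double bond. O7 is its carbonyl oxygen, on C9, and the isopropyl group remains on C9, so it stands directly on the carbonyl carbon. C4 and C5, each a methylene end in the reactant, are now neighbouring methylene groups in the chain: C4 is attached to C9 and C5 to C2. C2 still carries its one hydrogen, and C6 is now the methylene end of the chain. The three-carbon unit C6, C2, C5 is attached through C6 to O7 in the reactant, and through C5 to C4 in the product.

45 reactions that we have computed ourselves make up a card of this reaction's class: each, as drawn, a Claisen-type [3,3]-sigmatropic rearrangement of an allyl vinyl or allyl aryl ether, sulfide or amine, each with a path that joins its two ends; all of them are computed here along the path that passes through a boat-shaped saddle point, and start from an allyl vinyl ether with at most one group, at position 2. A barrier counts from the minimum at the reactant end of the path; all energies are electronic, at ωB97M-V/def2-TZVP//B3LYP-D3(BJ)/def2-SVP in the gas phase. On the card the middle eight tenths of the barriers run from 26.7 kcal/mol to 35.8 kcal/mol, around a median of 33.2 kcal/mol. The card's test on itself: each member is left out in turn and given the median of the others; the mean absolute error is 2.0 kcal/mol, and 62% of the estimates lie within two kcal/mol. Left out in its turn, this reaction is given 33.1 kcal/mol. Computed for this reaction itself, the barrier is 36.2 kcal/mol. That lies over the upper end of the span of the card's middle eight tenths. The estimate came out 3.1 kcal/mol too low, a miss larger than the card's mean error of 2.0 kcal/mol. At the saddle point, for C4-C5 the card's middle eight tenths run from 2.39 Å to 2.53 Å, the card's estimate is 2.40 Å, the calculated length 2.39 Å; for O7-C6 the card's middle eight tenths run from 1.92 Å to 1.97 Å, the card's estimate is 1.94 Å, the calculated length 1.95 Å. As judged by how far its bonds have changed, the saddle point is central.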